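`CC(C)[C:5]#[N+:6][O-:2].CO/[CH:1]=[CH:3]/C`

Two bonds have to be made in this step: C5-C3 forms and O2-C1 forms. Nothing is cleaved outright. The partners are `CC(C)[C:5]#[N+:6][O-:2]`, in which carbon C5 is drawn triply bonded to a positively charged N6 that carries the negatively charged O2, and `CO/[CH:1]=[CH:3]/C`, whose C1 bears the methoxy group and whose C3 bears a methyl group. As the ring closes, C5-N6 drops to a double bond and C3-C1 drops to a single bond. The product `CO[C@@H:1]1[O:2][N:6]=[C:5](C(C)C)[C@H:3]1C` is a ring of five atoms holding O2, N6, C5, C3 and C1, with the isopropyl group still on C5. At the saddle point the reacting atoms likewise form a ring of five atoms.

How high is the barrier of this step? The question has several parts. From which starting point is the height counted? At which level of theory is it evaluated? In which medium? A convention comes before any value: what follows is electronic energy at ωB97M-V/def2-TZVP on geometries from B3LYP-D3(BJ)/def2-SVP in the gas phase wherever nothing else is named, with each barrier counted from the separated molecules.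

Within that convention the cycloaddition has a barrier of 13.0 kcal/mol in electronic energy above the separated molecules at ωB97M-V/def2-TZVP//B3LYP-D3(BJ)/def2-SVP in the gas phase.

The starting point of the count is taken up next. What does the height become when the two molecules are already in contact at the start of the count? The same saddle point then has a barrier of 17.8 kcal/mol in electronic energy above the complex of the two partners at ωB97M-V/def2-TZVP//B3LYP-D3(BJ)/def2-SVP in the gas phase. How far apart do the two zeros lie at the level of the geometries themselves? The calculation finds that counted from the complex of the two partners the barrier in electronic energy at B3LYP-D3(BJ)/def2-SVP in the gas phase is 7.0 kcal/mol higher than counted from the separated molecules. The depth of the complex is no sharp number here: in a double-zeta basis close partners borrow each other's basis functions, and that lowers both the complex and the transition state by a few kcal/mol against the separated molecules.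

The level of theory is the second variable. How does the height change when the structures are kept and only the energy evaluation is replaced? Side by side, on the geometries optimised at B3LYP-D3(BJ)/def2-SVP, the saddle point's and those of the minima on both sides, the barrier in electronic energy above the separated molecules in the gas phase comes to 8.0 kcal/mol at B3LYP-D3(BJ)/def2-SVP, 7.0 kcal/mol at B3LYP-D3(BJ)/6-31G(d), 16.0 kcal/mol at M06-2X/def2-TZVP, 12.7 kcal/mol at ωB97X-D/6-311+G(d,p) and 13.0 kcal/mol at ωB97M-V/def2-TZVP. Each value can also be read as a displacement against the level of the geometries. For the other double-zeta evaluation, in electronic energy in the gas phase, the change from B3LYP-D3(BJ)/def2-SVP to B3LYP-D3(BJ)/6-31G(d)//B3LYP-D3(BJ)/def2-SVP lowers the barrier, counted from the separated molecules, by 1.1 kcal/mol. Next, in electronic energy in the gas phase, the change from B3LYP-D3(BJ)/def2-SVP to M06-2X/def2-TZVP//B3LYP-D3(BJ)/def2-SVP raises the barrier, counted from the separated molecules, by 7.9 kcal/mol. Further, in electronic energy in the gas phase, the change from B3LYP-D3(BJ)/def2-SVP to ωB97X-D/6-311+G(d,p)//B3LYP-D3(BJ)/def2-SVP raises the barrier, counted from the separated molecules, by 4.7 kcal/mol.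

The medium remains, treated by two continuum models for each of two solvents. For the polar solvent, going from the gas phase to a conductor-like polarizable continuum model of acetonitrile at B3LYP-D3(BJ)/def2-SVP, in electronic energy, raises the barrier, counted from the separated molecules, by 1.5 kcal/mol. With the other model of that solvent, going from the gas phase to the SMD (solvation model based on density) continuum model of acetonitrile at B3LYP-D3(BJ)/def2-SVP, in electronic energy, raises the barrier, counted from the separated molecules, by 1.8 kcal/mol. For the aromatic solvent, going from the gas phase to a conductor-like polarizable continuum model of toluene at B3LYP-D3(BJ)/def2-SVP, in electronic energy, moves the barrier, counted from the separated molecules, by 0.8 kcal/mol, which counts as about the same. Finally, going from the gas phase to the SMD (solvation model based on density) continuum model of toluene at B3LYP-D3(BJ)/def2-SVP, in electronic energy, raises the barrier, counted from the separated molecules, by 1.8 kcal/mol.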